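`C[C@@H:2](c1ncco1)[C:3](=O)[CH:9]=[N+:1]=[N-:6]>>C[C@@H:2](c1ncco1)[CH:9]=[C:3]=O.[N:1]#[N:6]`

`C[C@@H:2](C1OCCO1)[C:3](=O)[CH:9]=[N+:1]=[N-:6]>>C[C@@H:2](C1OCCO1)[CH:9]=[C:3]=O.[N:1]#[N:6]`

Each of the two reactions drawn here, read from left to right, is a Wolff rearrangement.

In the oxazol-2-yl member and the 1,3-dioxolan-2-yl member alike, the reacting unit is the same diazo ketone: the carbonyl carbon C3 is bonded to C2 on one side and to the diazo carbon C9 on the other, C9 carries one hydrogen, and N1 joins C9 to the terminal nitrogen N6. C2 is a stereocentre that also bears a methyl group and a hydrogen. In each reaction C2-C9 forms, C2-C3 breaks and C9-N1 breaks. C3-C9 rises to a double bond, N1-N6 rises to a triple bond, and C3 keeps its oxygen. The one change from member to member is the ring group on C2, an atom that gains one bond and loses another. In the oxazol-2-yl member this group is an oxazole ring, joined through its carbon between oxygen and nitrogen. In the 1,3-dioxolan-2-yl member it is a saturated ring, joined through its carbon between two oxygens. Each ring has five atoms. Neither ring takes part in a bond that forms or breaks. Each member gives two products: a ketene, in which C9 is doubly bonded to C3 and carries C2, and dinitrogen, made up of N1 and N6.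

The zero of both barriers is the reactant at its lowest located minimum; all barriers here are electronic energies in the gas phase; a gap is called only where it is larger than 1.0 kcal/mol; the geometries come from B3LYP-D3(BJ)/def2-SVP for both levels.

At B3LYP-D3(BJ)/def2-SVP one finds a barrier of 44.5 kcal/mol for the oxazol-2-yl member and of 43.2 kcal/mol for the 1,3-dioxolan-2-yl member; the gap is 1.3 kcal/mol, and the lower barrier is the 1,3-dioxolan-2-yl member's.

The oxazol-2-yl member's barrier stands at 38.7 kcal/mol and the 1,3-dioxolan-2-yl member's at 36.8 kcal/mol at B3LYP-D3(BJ)/def2-TZVP, a gap of 1.9 kcal/mol with the 1,3-dioxolan-2-yl member as the lower.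

From B3LYP-D3(BJ)/def2-SVP to B3LYP-D3(BJ)/def2-TZVP the oxazol-2-yl member's barrier moves by -5.8 kcal/mol and the 1,3-dioxolan-2-yl member's by -6.4 kcal/mol; the 1,3-dioxolan-2-yl member's barrier less the oxazol-2-yl member's makes a gap of -1.3 kcal/mol before the change and of -1.9 kcal/mol after, a move of 0.6 kcal/mol.

With 135 pairs of 108 reactions of this class counted, a barrier's move has a median size of 5.9 kcal/mol, a gap's move one of 0.6 kcal/mol, and eight of ten gaps move by no more than 1.1 kcal/mol; counted over the 64 pairs whose gap is called at B3LYP-D3(BJ)/def2-SVP: the same order at B3LYP-D3(BJ)/def2-TZVP in 52, the other order in none, too close to call in 12; this pair is among those counted.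

When a further pair of the class is taken up, what the gap is at B3LYP-D3(BJ)/def2-SVP serves as the estimate at B3LYP-D3(BJ)/def2-TZVP, and 1.1 kcal/mol is what eight of ten keep within; the barriers themselves move at least twice as far: 5.9 kcal/mol in the median against 0.6 kcal/mol; none of these numbers says how accurate either level is.

With 0.6 kcal/mol, the move of this pair's gap lies within the 1.1 kcal/mol that eight of ten keep; the pair's order holds: the 1,3-dioxolan-2-yl member has the lower barrier at B3LYP-D3(BJ)/def2-SVP and at B3LYP-D3(BJ)/def2-TZVP.

How often such an estimate holds was counted on some computed cases of the class; for further cases it may hold less often.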